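A: Begin with the rings of `O=C(c1ccc(Cl)cc1)N1CCc2ccccc2[C@H]1[C:5](=[O:3])[NH:4][c:1]1ccccc1C(F)(F)F`, compound P. A benzene ring is fused to a six-membered ring that holds one nitrogen, and that nitrogen carries a carbonyl leading to a chlorobenzene ring. The saturated ring carbon bonded to that nitrogen, and also to the fused benzene, carries C5. From C5, N4 leads to a third benzene ring, with a trifluoromethyl group on the carbon beside C1.

B: Next to it stands `COc1cc(N2CCN(C(=O)Cn3nc(C(F)(F)F)[c:9]([NH:7][C:10](C)=[O:6])c3C)CC2)ccc1Cl`, compound Q. A benzene ring with methoxy and chlorine on adjacent carbons sits on one nitrogen of a piperazine. The other piperazine nitrogen carries a carbonyl, and a methylene joins that carbonyl to a nitrogen of a pyrazole. C9 belongs to the pyrazole, between a carbon with a trifluoromethyl group and a carbon with a methyl group.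

A: The step, each time, is a rotation around the carbon-nitrogen bond of an N-aryl amide.

B: Both drawings share one pattern at the moving part: a carbonyl carbon bonded to a nitrogen that holds a hydrogen and an aromatic carbon, with a trifluoromethyl group on the ring atom beside that aromatic carbon. They part in two places. C5 is bonded to a ring carbon, C10 to a methyl group; C1 sits in a six-membered ring, C9 in a five-membered ring with a methyl group on its other side.

A: The neural network potential OrbMol v2 provided both geometries and energies.

B: Take the motion of the first drawing. C1 and H4 of compound P trade places: C1 is on the side of O3 in the first minimum, H4 in the second minimum. C5-N4 of compound P moves from 1.36 Å through 1.44 Å in the transition state to 1.37 Å. The group joined through N4-C1 of compound P turns as well.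

A: The second drawing runs the same way. The side of O6 of compound Q is held by C9 in the first minimum and by H7 in the second minimum. C10-N7 of compound Q goes from 1.38 Å in the first minimum to 1.47 Å at the saddle and to 1.38 Å in the second minimum.

B: Which of the two faces the higher barrier?

A: The measure is gas-phase electronic energy, from the starting form.

B: The computation returns a barrier of 13.6 kcal/mol for compound P and an 18.6 kcal/mol barrier for compound Q.

A: Each barrier comes from one starting conformer only.

B: Now the end points. The step of compound P ends 6.2 kcal/mol above its start. Counted from the start, the final form of compound Q is 3.4 kcal/mol higher.

A: Compound P passes over a barrier 5.0 kcal/mol lower than that of compound Q.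

B: Both figures belong to whole drawings, and the chlorobenzene ring and the piperazine stand far from either axis.

A: These molecules differ in more than the groups beside the axis.

B: The fused ring pair sits on the carbon bonded to C5, while the pyrazole carries the long chain through its nitrogen.

A: One saddle point was computed in each molecule, and more may exist.

B: One line on the method remains.

A: The potential imitates ωB97M-V in def2-TZVPD.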